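I start with what is drawn. `CC(=O)[C:1](C)=[N+:3]=[N-:6].COC(=O)C[C:7]#[C:8]C>>COC(=O)C[C:7]1=[C:8](C)[N:6]=[N:3][C@:1]1(C)C(C)=O` is the reaction of the (methoxycarbonyl)methyl member. C1 is the diazo carbon, and it carries a methyl group and an acetyl group. C7 and C8 are the two alkyne carbons. C8 carries a methyl group. C7 carries the group that varies, here a methylene with the ester behind it. I swap the alkyne for `C[C:8]#[C:7]C1OCCO1`. Now the ring carbon of the 1,3-dioxolan-2-yl group sits directly on C7. C1-C7 forms and N6-C8 forms in both reactions, so a five-membered ring closes. The change therefore stands on an atom that gains a bond.

What would a forecaster make of this from the structures alone? The forecaster reasoned that the methylene chain could turn its ester away from C1. It reasoned that the ring carbon would be branched right at C7 and could not move aside by rotation. It expected that branching to press on the forming C1-C7 bond against the groups on C1. The forecaster argued that the two ring oxygens would pull electron density out of the alkyne more strongly than the remote ester. It thought that this would weaken the alkyne's capacity to donate to the dipole. The forecaster expected both effects to raise the barrier of the 1,3-dioxolan-2-yl member. It expected the (methoxycarbonyl)methyl member to have the lower barrier, and it guessed a size for the gap.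

I need energies now. Unless something else is named, an energy here is an electronic energy at ωB97M-V/def2-TZVP on geometries from B3LYP-D3(BJ)/def2-SVP in the gas phase and a barrier is counted from the complex of the two partners. The direction comes next. The blind forecast that the (methoxycarbonyl)methyl member would have the lower barrier does not hold: the barrier in electronic energy above the complex of the two partners at ωB97M-V/def2-TZVP//B3LYP-D3(BJ)/def2-SVP in the gas phase for the 1,3-dioxolan-2-yl member, 22.2 kcal/mol, is lower than that for the (methoxycarbonyl)methyl member, 25.0 kcal/mol. The blind forecast of 1.5 kcal/mol for the gap by which the (methoxycarbonyl)methyl member would lie below the other, both barriers taken in electronic energy above the complex of the two partners at ωB97M-V/def2-TZVP//B3LYP-D3(BJ)/def2-SVP in the gas phase, came out 4.3 kcal/mol too large. From one member to the other, the barrier in electronic energy above the complex of the two partners at ωB97M-V/def2-TZVP//B3LYP-D3(BJ)/def2-SVP in the gas phase of the 1,3-dioxolan-2-yl member lies 2.8 kcal/mol below that of the (methoxycarbonyl)methyl member.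

I go to the two transition states. The varied group stands on C7. The bond to ask about next is C1-C7. In the optimised structures I find C1-C7 at 2.30 Å and N6-C8 at 2.18 Å at the transition state of the (methoxycarbonyl)methyl member, and I find C1-C7 at 2.28 Å and N6-C8 at 2.22 Å at the transition state of the 1,3-dioxolan-2-yl member. By bond order is meant the Wiberg bond order in the IAO basis, at B3LYP-D3(BJ)/def2-SVP. With that measure in hand, I compare the two saddle points. The two members are about the same in the C1-C7 distance, the share of its change in bond order that C1-C7 has made and the share of its change in bond order that N6-C8 has made, all at the transition state.

Now N6-C8, on the methyl-bearing alkyne carbon. N6-C8 at the transition state of the (methoxycarbonyl)methyl member, 2.18 Å, is shorter than that bond at the transition state of the 1,3-dioxolan-2-yl member, 2.22 Å. For the place along the path, the transition state is early in both members.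

Where does the step end? The reaction energy in electronic energy between the minima at the two ends of the path at ωB97M-V/def2-TZVP//B3LYP-D3(BJ)/def2-SVP in the gas phase for the 1,3-dioxolan-2-yl member, -45.6 kcal/mol, is lower than that for the (methoxycarbonyl)methyl member, -44.2 kcal/mol.

I check one last pair of barriers. One is a barrier of 23.6 kcal/mol in electronic energy above the complex of the two partners at B3LYP-D3(BJ)/def2-SVP in the gas phase for the (methoxycarbonyl)methyl member, and the other is a barrier of 20.7 kcal/mol in electronic energy above the complex of the two partners at B3LYP-D3(BJ)/def2-SVP in the gas phase for the 1,3-dioxolan-2-yl member.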